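How high is the barrier on each of the four ways this dipole can close a ring onto this alkene?

I start with the drawing: `C=C/[CH:6]=[N+:4](\C)[CH2-:5].COC[CH:8]=[CH2:7]>>C=C[C@H:6]1[N:4](C)[CH2:5][CH2:7][C@@H:8]1COC`. The dipole is `C=C/[CH:6]=[N+:4](\C)[CH2-:5]`. Its three reacting atoms run C6, N4, C5, and N4 is the middle one. N4 carries a formal plus charge and a methyl group. C5 is a methylene end with a formal minus charge. C6 holds the vinyl group. The alkene is `COC[CH:8]=[CH2:7]`. C8 holds the methoxymethyl group, and C7 is the plain methylene end.

Two bonds must form, and I see two pairings. In one, C6-C8 forms and C5-C7 forms. The two substituted carbons end up bonded, as ring neighbours. In the other, C6-C7 forms and C5-C8 forms. Now C7 stands between C6 and C8, and the substituted carbons end up apart. Either way a ring of five atoms closes, C6-N4 drops to a single bond, and the carbon-carbon double bond of the alkene drops to a single bond. The vinyl group stays as drawn. Each pairing comes in two forms, endo and exo, with the methoxymethyl group as the reference group. That makes four products: `C=C[C@@H]1[C@@H](COC)CCN1C`, `C=C[C@H]1[C@@H](COC)CCN1C`, `C=C[C@H]1C[C@@H](COC)CN1C` and `C=C[C@H]1C[C@H](COC)CN1C`.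

Two things are open. How far apart are the reacting atoms at each transition state? What barrier does each path have?

I take the distances path by path, with the bonded pairing in exo form to begin. C6-C8 at the transition state of the exo substituted carbons bonded path, 2.54 Å, is longer than C5-C7, 2.38 Å. Now its endo form. C5-C7 at the transition state of the endo substituted carbons bonded path, 2.31 Å, is shorter than C6-C8, 2.58 Å. I move to the other pairing, endo form. C5-C8 at the transition state of the endo substituted carbons apart path, 2.38 Å, is shorter than C6-C7, 2.47 Å. Then its exo form. C5-C8 at the transition state of the exo substituted carbons apart path, 2.39 Å, is shorter than C6-C7, 2.49 Å.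

Now the energies. Here the level is ωB97M-V/def2-TZVP//B3LYP-D3(BJ)/def2-SVP in the gas phase, energies are told in electronic energy and a barrier is measured from the separated molecules, save where something else is named. I note a barrier of -1.6 kcal/mol in electronic energy above the separated molecules at ωB97M-V/def2-TZVP//B3LYP-D3(BJ)/def2-SVP in the gas phase on the exo substituted carbons bonded path. Next comes a barrier of -2.2 kcal/mol in electronic energy above the separated molecules at ωB97M-V/def2-TZVP//B3LYP-D3(BJ)/def2-SVP in the gas phase on the endo substituted carbons bonded path. Then I have a barrier of -0.4 kcal/mol in electronic energy above the separated molecules at ωB97M-V/def2-TZVP//B3LYP-D3(BJ)/def2-SVP in the gas phase on the endo substituted carbons apart path. The fourth is a barrier of -0.7 kcal/mol in electronic energy above the separated molecules at ωB97M-V/def2-TZVP//B3LYP-D3(BJ)/def2-SVP in the gas phase on the exo substituted carbons apart path.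

I set the two bonded paths side by side. The barrier in electronic energy above the separated molecules at ωB97M-V/def2-TZVP//B3LYP-D3(BJ)/def2-SVP in the gas phase of the exo substituted carbons bonded path and that of the endo substituted carbons bonded path lie 0.6 kcal/mol apart, which counts as about the same. The endo substituted carbons bonded path and the exo substituted carbons bonded path lie too close to name a winner.

What of the two apart paths? From the endo substituted carbons apart path to the endo substituted carbons bonded path the barrier in electronic energy above the separated molecules at ωB97M-V/def2-TZVP//B3LYP-D3(BJ)/def2-SVP in the gas phase goes down by 1.8 kcal/mol, from -0.4 kcal/mol to -2.2 kcal/mol. From the endo substituted carbons bonded path to the exo substituted carbons apart path the barrier in electronic energy above the separated molecules at ωB97M-V/def2-TZVP//B3LYP-D3(BJ)/def2-SVP in the gas phase goes up by 1.5 kcal/mol, from -2.2 kcal/mol to -0.7 kcal/mol. I also compare the two exo paths. The barrier in electronic energy above the separated molecules at ωB97M-V/def2-TZVP//B3LYP-D3(BJ)/def2-SVP in the gas phase on the exo substituted carbons bonded path, -1.6 kcal/mol, and that on the exo substituted carbons apart path, -0.7 kcal/mol, are about the same. Across all four I read a range of 1.8 kcal/mol between the lowest and the highest value of the barrier in electronic energy above the separated molecules at ωB97M-V/def2-TZVP//B3LYP-D3(BJ)/def2-SVP in the gas phase in the series.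

Next I turn to bond order. By bond order is meant the Wiberg bond order in the IAO basis, at B3LYP-D3(BJ)/def2-SVP. How far has each new bond come? I begin with the bonded pairing. C6-C8 has covered 18% of the way to its product bond order at the transition state of the exo substituted carbons bonded path, and C5-C7 has covered 25% of the way to its product bond order. C6-C8 has covered 20% of the way to its product bond order at the transition state of the endo substituted carbons bonded path, and C5-C7 has covered 30% of the way to its product bond order.

Then the other pairing. C6-C7 has covered 22% of the way to its product bond order at the transition state of the endo substituted carbons apart path, and C5-C8 has covered 26% of the way to its product bond order. C5-C8 and C6-C7 are about equally far along at the transition state of the endo substituted carbons apart path. C6-C7 has covered 20% of the way to its product bond order at the transition state of the exo substituted carbons apart path, and C5-C8 has covered 24% of the way to its product bond order. At the transition state of the exo substituted carbons apart path, C5-C8 and C6-C7 are about equally far along.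

Where on the way do these saddle points stand? The transition state is early in all four paths.

And the four products? In rising order of the reaction energy in electronic energy between the separate, relaxed molecules of the two sides at ωB97M-V/def2-TZVP//B3LYP-D3(BJ)/def2-SVP in the gas phase: the exo substituted carbons bonded path, -72.2 kcal/mol, and the endo substituted carbons apart path, -71.6 kcal/mol, and the exo substituted carbons apart path, -71.5 kcal/mol, about the same; the endo substituted carbons bonded path, -70.3 kcal/mol.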